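`COC(=O)[N-:2]/[N+:7](C)=[N:4]/C.CO[CH:3]=[CH2:1]`

What does exchanging the methoxy group on C3 for a methoxycarbonyl group do to the barrier and the transition state of this cycloaddition?

The dipole `C/[N:4]=[N+:7](\C)[N-:2]C(=O)OC` has a methoxycarbonyl group on N2 and methyl groups on N7 and N4. N2 carries the formal negative charge, N7 the formal positive charge, and N4 is doubly bonded to N7. The methoxy member adds it to `[CH2:1]=[CH:3]OC`, the methoxycarbonyl member to `[CH2:1]=[CH:3]C(=O)OC`. In both alkenes C1 is the methylene end and C3 carries the varied group. Drawn for the methoxy member, the reaction is `COC(=O)[N-:2]/[N+:7](C)=[N:4]/C.CO[CH:3]=[CH2:1]>>COC(=O)[N:2]1[N:7](C)[N:4](C)[CH2:1][C@H:3]1OC`. Two bonds form, N4-C1 and N2-C3, and the atoms N2, N7, N4, C1 and C3 end up in a ring of five. In the same step C1-C3 and N4-N7 drop to single bonds. The varied group sits on an atom that gains a bond, and C1 is next to that atom.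

The forecaster pictured an electron-rich dipole whose methyl groups would push its highest occupied orbital upward. It expected the carbamate on N2 to lower the donor character of that end. From the structures the forecaster reasoned that N4 would be the most nucleophilic end. The methoxycarbonyl group should make C1 an electrophilic site, so N4 and C1 would be well matched. The methoxy group should make C1 nucleophilic, so that pairing would be mismatched. The reaction would then have to rely on N2 attacking C3, and the forecaster argued that a carbamate nitrogen anion would be a poor acceptor. The forecaster concluded that the methoxycarbonyl member would have the lower barrier, and it guessed the size of the gap.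

Unless something else is named, an energy here is an electronic energy at ωB97M-V/def2-TZVP on geometries from B3LYP-D3(BJ)/def2-SVP in the gas phase and a barrier is counted from the separated molecules. The members are compared by their exo transition states, and the endo ones are left out. The blind forecast that the methoxycarbonyl member would have the lower barrier holds: the barrier in electronic energy above the separated molecules at ωB97M-V/def2-TZVP//B3LYP-D3(BJ)/def2-SVP in the gas phase for the methoxy member, 15.0 kcal/mol, is higher than that for the methoxycarbonyl member, 10.7 kcal/mol. On the size of the gap, the blind forecast of 5.0 kcal/mol for the gap by which the methoxycarbonyl member would lie below the other, both barriers taken in electronic energy above the separated molecules at ωB97M-V/def2-TZVP//B3LYP-D3(BJ)/def2-SVP in the gas phase, came out 0.7 kcal/mol too large, which counts as a hit. In the calculation, the barrier in electronic energy above the separated molecules at ωB97M-V/def2-TZVP//B3LYP-D3(BJ)/def2-SVP in the gas phase of the methoxy member lies 4.3 kcal/mol above that of the methoxycarbonyl member. For comparison, the barrier in electronic energy above the separated molecules at B3LYP-D3(BJ)/def2-SVP in the gas phase for the methoxycarbonyl member, 3.1 kcal/mol, is lower than that for the methoxy member, 7.1 kcal/mol.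

What do the two transition states look like, bond by bond? By bond order is meant the Wiberg bond order in the IAO basis, by charge the IAO charge, at B3LYP-D3(BJ)/def2-SVP. The transition state is early in both members. The varied group stands on C3. The bond to ask about there is N2-C3. Here the calculation finds that the two members are about the same in the N2-C3 distance and the charge on N4, all at the transition state. At C1, the neighbouring atom, the bond in question is N4-C1: N4-C1 at the transition state of the methoxy member, 2.07 Å, is longer than that bond at the transition state of the methoxycarbonyl member, 1.96 Å. Within each member, N4-C1 at the transition state of the methoxy member, 2.07 Å, is shorter than N2-C3, 2.27 Å, and N2-C3 at the transition state of the methoxycarbonyl member, 2.24 Å, is longer than N4-C1, 1.96 Å.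

At the end of the step, the reaction energy in electronic energy between the separate, relaxed molecules of the two sides at ωB97M-V/def2-TZVP//B3LYP-D3(BJ)/def2-SVP in the gas phase for the methoxycarbonyl member, -48.6 kcal/mol, is higher than that for the methoxy member, -49.7 kcal/mol.

Now the charges on the reacting atoms. At the atom that bears the varied group, the charge on C3 at the transition state of the methoxy member, 0.13 e, is more positive than that at the transition state of the methoxycarbonyl member, -0.17 e. At its partner in the dipole, the charge on N2 at the transition state of the methoxy member, -0.30 e, is more negative than that at the transition state of the methoxycarbonyl member, -0.24 e. At the methylene end, the charge on C1 at the transition state of the methoxy member, -0.32 e, is more negative than that at the transition state of the methoxycarbonyl member, -0.23 e.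

Does the charge on C1 at the transition state go along with the barrier here?

In this pair the lower barrier in electronic energy above the separated molecules at ωB97M-V/def2-TZVP//B3LYP-D3(BJ)/def2-SVP in the gas phase goes with the less negative charge on C1 at the transition state.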